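The question is how this step runs, bond by bond, and at what energy: `Clc1cccc(/[CH:2]=[CH:9]/[CH2:6][SiH3:8])c1>>Clc1cccc([C@H:2]([SiH3:8])[CH:9]=[CH2:6])c1`.

Si8-C2 has to form and Si8-C6 has to break. As drawn, from left to right, this step is a 1,3-silyl shift of an allylsilane. The silyl group starts on C6, a methylene carbon, and ends on C2, the carbon that carries the chlorinated benzene ring, with C9 lying between these two carbons. The double bond shifts in the same step: C6-C9 rises to a double bond and C9-C2 drops to a single bond. In the product, C2 carries the ring, the silyl group, a hydrogen and a vinyl group.

Two bonds to silicon are therefore in play, and the first thing to settle is their state at the saddle point. The starting bond is Si8-C6 measuring 1.90 Å at the reactant end of the path, and the finished bond is Si8-C2 measuring 1.92 Å at the product end of the path. How stretched is each at the transition state? The optimised structure has lengths of 2.34 Å for Si8-C2 and 2.42 Å for Si8-C6 at the transition state.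

Which of the two has travelled further towards its final state? The bond orders are of Wiberg's kind, in the IAO basis and the charges are IAO charges, at B3LYP-D3(BJ)/def2-SVP. The calculation finds Si8-C2 with a bond order of 0.24 at the transition state and Si8-C6 with a bond order of 0.21. Si8-C2 has covered 26% of the way to its product bond order, and Si8-C6 has covered 79% of the way to its product bond order. Along the path Si8-C2 lags behind Si8-C6.

Where, then, does the saddle point lie between the two ends, and does the path pause on the way? The two forming and breaking bonds have made 53% of their change in bond order on average at the transition state, and the transition state is central. The path runs in one stage.

Which way does charge move as the silyl group crosses over? At silicon the calculation has Si8 with a charge of 0.64 e at the reactant end of the path and Si8 with a charge of 0.73 e at the transition state. The receiving carbon has C2 with a charge of -0.15 e at the reactant end of the path and C2 with a charge of -0.27 e at the transition state.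

How high is the climb, and where does the step end? What follows is electronic energy at ωB97M-V/def2-TZVP on geometries from B3LYP-D3(BJ)/def2-SVP in the gas phase wherever nothing else is named, with each barrier counted from the minimum at the reactant end of the path. The calculation gives a barrier of 47.1 kcal/mol in electronic energy above the minimum at the reactant end of the path at ωB97M-V/def2-TZVP//B3LYP-D3(BJ)/def2-SVP in the gas phase. The step closes with a reaction energy in electronic energy between the minima at the two ends of the path at ωB97M-V/def2-TZVP//B3LYP-D3(BJ)/def2-SVP in the gas phase that comes to 4.5 kcal/mol.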